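On seeing `C=C[C:6](C)([CH3:7])[N+:2](=[CH2:9])[O-:4]`, the forecaster thought of an internal elimination in which the oxygen of the molecule acts as its own base. The forecaster pictured O4 reaching back over N2 to H7 on the methyl carbon C7 while C6 lets go of N2. It reasoned that the electrons would shift around the array of O4, N2, C6, C7 and H7 in one motion.

What did that mean for the barrier? The forecaster argued that the new double bond would be conjugated with the vinyl group on C6, and that part of this gain should be felt already on the way up. It reasoned that the positive nitrogen would make the bond to the quaternary carbon ready to break. The forecaster judged the leaving fragment to be a stable neutral molecule and the oxygen to be a well placed base. The forecaster concluded that the climb should be somewhat easier than that of a plain amine oxide elimination.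

And the geometry? The forecaster expected a fairly even hydrogen transfer, with H7 roughly midway between C7 and O4. It thought that the hydrogen would lie a little closer to the oxygen, since the bond to oxygen should be the shorter one at rest. The forecaster expected a transition state in the middle of the path.

The structures themselves fix what has to happen. In `C=C[C:6](C)([N+:2]([O-:4])=[CH2:9])[CH3:7]>>[OH:4][N:2]=[CH2:9].C=C[C:6](C)=[CH2:7]` the bond O4-H7 forms, C6-N2 breaks and C7-H7 breaks, and C6-C7 rises to a double bond. The products are `C=NO` and `C=CC(=C)C`.

Where does the hydrogen stand at the saddle point? On the carbon side the optimised structures have a C7-H7 distance of 1.10 Å at the reactant end of the path and a C7-H7 distance of 1.35 Å at the transition state. The forecast of 1.35 Å for C7-H7 is exactly the calculated value and counts as a hit.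

On the oxygen side the calculation finds an O4-H7 distance of 1.26 Å, against an O4-H7 distance of 0.97 Å at the product end of the path. For this contact, the blind forecast of 1.25 Å for O4-H7 at the transition state is 0.01 Å shorter than the calculated value and counts as a hit.

The third bond is the one between carbon and nitrogen. It goes from a C6-N2 distance of 1.55 Å at the reactant end of the path to a C6-N2 distance of 2.23 Å at the transition state.

How high is the saddle point? A word on conventions comes in here: unless something else is named, an energy here is an electronic energy at ωB97M-V/def2-TZVP on geometries from B3LYP-D3(BJ)/def2-SVP in the gas phase, and a barrier is counted from the minimum at the reactant end of the path. The computed climb is a barrier of 34.7 kcal/mol in electronic energy above the minimum at the reactant end of the path at ωB97M-V/def2-TZVP//B3LYP-D3(BJ)/def2-SVP in the gas phase. The blind forecast of 27.0 kcal/mol for the barrier in electronic energy above the minimum at the reactant end of the path at ωB97M-V/def2-TZVP//B3LYP-D3(BJ)/def2-SVP in the gas phase lies 7.7 kcal/mol under the calculated value. The far end of the path lies at a reaction energy of 5.8 kcal/mol in electronic energy between the minima at the two ends of the path at ωB97M-V/def2-TZVP//B3LYP-D3(BJ)/def2-SVP in the gas phase.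

How far have the bonds come at the top? For the terms, by bond order is meant the Wiberg bond order in the IAO basis, by charge the IAO charge, at B3LYP-D3(BJ)/def2-SVP. For the hydrogen transfer, C7-H7 stands at 54% of its change in bond order at the transition state, and O4-H7 stands at 51% of its change in bond order. For the bond to nitrogen, C6-N2 stands at 72% of its change in bond order. Over all of them, the three forming and breaking bonds have made 59% of their change in bond order on average. As to the place of the saddle point on the path, the blind forecast that the transition state would be central holds: this is a central transition state.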